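`COC(=O)[C@@H]1C[C@H:3]2[N:6]=[N:9][C@:4]1(C)[N:2]=[N:1]2>>COC(=O)[C@@H]1C[CH:3]=[N:6][N:9]=[C:4]1C.[N:1]#[N:2]`

`CCC[C@H]1C[C@@H:3]2[N:6]=[N:9][C@@:4]1(C)[N:2]=[N:1]2>>CCC[C@H]1C[CH:3]=[N:6][N:9]=[C:4]1C.[N:1]#[N:2]`

The two reactions shown share their class: either one, taken from left to right as drawn, is a retro-Diels-Alder loss of dinitrogen from the bridged adduct of an azine and an alkene or allene.

The methoxycarbonyl member has a methoxycarbonyl group on a ring carbon where the propyl member has a propyl group, and that is the one change between the two structures. On the left-hand side of each reaction stands a single bridged bicycle: the carbons C3 and C4 are joined by three bridges, namely the nitrogen pair N6 and N9, the nitrogen pair N1 and N2, and a two-carbon bridge. On the right-hand side stand two molecules: a six-membered ring holding C3, N6, N9 and C4, and a molecule of dinitrogen made up of N1 and N2. In both reactions C4-N2 and N1-C3 break. C3-N6 and C4-N9 each rise to a double bond, N6-N9 drops to a single bond, and N2-N1 rises to a triple bond. The changed group stands on the two-carbon bridge, on the carbon bonded to C4, on both sides of each reaction. It is therefore attached next to an atom whose bonds change. The other carbon of the bridge, a methylene, lies between that carbon and C3.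

Two reaction energies within 1.0 kcal/mol of each other are too close to call; otherwise the more negative one is named as the lower; one definition serves both members: right-hand side less left-hand side, taken between the separate, relaxed molecules of the two sides; what is compared throughout is the reaction energy at B3LYP-D3(BJ)/def2-SVP in the gas phase; reactants and products keep the structures optimised at B3LYP-D3(BJ)/def2-SVP, where their harmonic frequencies are computed as well; in the zero-point-corrected energy each molecule's electronic energy is raised by the zero-point energy of its harmonic vibrations.

The reaction energies in electronic energy are -33.6 kcal/mol (the methoxycarbonyl member) and -32.1 kcal/mol (the propyl member); the methoxycarbonyl member's reaction energy is the lower of the two, by 1.5 kcal/mol.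

The methoxycarbonyl member has a reaction energy of -37.7 kcal/mol in the zero-point-corrected energy, the propyl member one of -36.2 kcal/mol, so that the methoxycarbonyl member lies 1.5 kcal/mol lower.

Run the propyl member's reaction forwards and the methoxycarbonyl member's backwards, on paper: the energy of that exchange is the propyl member's reaction energy less the methoxycarbonyl member's.

On going from electronic energy to the zero-point-corrected energy the reaction energy of the methoxycarbonyl member shifts by -4.1 kcal/mol, the one of the propyl member by -4.1 kcal/mol: the difference stays at +1.5 kcal/mol, the same to the tenth.

For 416 counted pairs from 385 reactions of the class, 0.1 kcal/mol is the median size of a difference's change, 4.1 kcal/mol that of a reaction energy's shift; in eight pairs out of ten the change is 0.2 kcal/mol or less; of 191 pairs with a lower member in electronic energy, that member is still the lower in the zero-point-corrected energy in 183, the other one in none, and the call is too close in 8; this pair was itself counted for the class.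

For a pair of the class that was not counted, the difference in the zero-point-corrected energy can be put equal to the one in electronic energy, a rule that is off by 0.2 kcal/mol or less eight times out of ten; the ranking is kept in 183 of 191 ranked pairs; for a single reaction energy the median shift is 4.1 kcal/mol: at least twice a difference's 0.1 kcal/mol; the accuracy of the harmonic treatment is not what these counts test.

In this pair the difference is the same to the tenth at both settings, within the rule's 0.2 kcal/mol; and the methoxycarbonyl member keeps the lower reaction energy from electronic energy to the zero-point-corrected energy.

How often such an estimate holds was counted on some computed cases of the class; for further cases it may hold less often.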